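`[CH2:3]=[S+:9][O-:4].C[C:1]#[C:8]CO`

Ring to start from: at the saddle point the reacting atoms form a ring of five, C3, S9, O4, C1 and C8, and the step they belong to is `[CH2:3]=[S+:9][O-:4].C[C:1]#[C:8]CO>>C[C:1]1=[C:8](CO)[CH2:3][S:9][O:4]1`. The step drawn here, read from left to right, is a 1,3-dipolar cycloaddition of a sulfine (a thiocarbonyl oxide) to an alkyne.

Reading the drawing. On the left, C3 is a methylene end double-bonded to S9, which carries the formal plus charge, and O4 on S9 carries the formal minus charge. The partner `C[C:1]#[C:8]CO` has its triple bond between C1, which bears the methyl group, and C8, which bears the hydroxymethyl group. Two bonds form: C3-C8 and O4-C1. C3-S9 drops to a single bond, and C8-C1, triple on the left, is drawn double in the product `CC1=C(CO)CSO1`. Both formal charges are gone on the right, and the methyl group and the hydroxymethyl group stay on their carbons.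

Keep straight what was done: the saddle point and the minima on both sides were optimised at B3LYP-D3(BJ)/def2-SVP, the geometry's own level, and M06-2X/def2-TZVP and ωB97X-D/def2-TZVP are single points on those geometries. Questions for this one saddle point: which way does the barrier shift on going to each of the other levels, and by how much? What are the barriers themselves, level by level? And what reaction energy does each level give?

Convention for everything below: the setting, unless another is named: electronic energy, B3LYP-D3(BJ)/def2-SVP, the gas phase, with a barrier measured from the separated molecules.

Shifts go down in these notes ahead of the barriers, one level at a time. With B3LYP-D3(BJ)/def2-SVP as the reference, M06-2X/def2-TZVP//B3LYP-D3(BJ)/def2-SVP gives a barrier, counted from the separated molecules, that is 10.0 kcal/mol higher, in electronic energy in the gas phase. Now the other single-point level: with B3LYP-D3(BJ)/def2-SVP as the reference, ωB97X-D/def2-TZVP//B3LYP-D3(BJ)/def2-SVP gives a barrier, counted from the separated molecules, that is 12.1 kcal/mol higher, in electronic energy in the gas phase.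

Now the barriers themselves. Level after level on the same structures (the saddle point and the minima on both sides, from B3LYP-D3(BJ)/def2-SVP), the barrier in electronic energy above the separated molecules in the gas phase reads 11.0 kcal/mol at B3LYP-D3(BJ)/def2-SVP, 21.0 kcal/mol at M06-2X/def2-TZVP and 23.1 kcal/mol at ωB97X-D/def2-TZVP.

Then the two ends of the step, in the same order of levels. The geometry's own level gives a -66.6 kcal/mol reaction energy between the separate, relaxed molecules of the two sides, in electronic energy at B3LYP-D3(BJ)/def2-SVP in the gas phase. The next one gives a -53.7 kcal/mol reaction energy between the separate, relaxed molecules of the two sides, in electronic energy at M06-2X/def2-TZVP//B3LYP-D3(BJ)/def2-SVP in the gas phase. The remaining one gives a -51.9 kcal/mol reaction energy between the separate, relaxed molecules of the two sides, in electronic energy at ωB97X-D/def2-TZVP//B3LYP-D3(BJ)/def2-SVP in the gas phase.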